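Question: `[H]/[N:4]=[C:3](/[C-:5]=[NH2+:8])[CH:7]=C>>C=[CH:7][NH:4][C:3]#[C:5][NH2:8]` Of the new bond from the imine nitrogen to the inner vinyl carbon and the old bond from that vinyl carbon to the imine carbon, which has come furthest at the transition state?

Answer: The reactant `[H]/[N:4]=[C:3](/[C-:5]=[NH2+:8])[CH:7]=C` is drawn with an imine carbon that holds a vinyl group and a carbanion carbon next to an iminium nitrogen. The product `C=[CH:7][NH:4][C:3]#[C:5][NH2:8]` is drawn as an alkyne with an amino group at one end and a vinylamino group at the other. N4-C7 forms and C7-C3 breaks.

Bond by bond, the Wiberg order (IAO basis, at B3LYP-D3(BJ)/def2-SVP) at the reactant end of the path, then at the transition state, then at the product end: N4-C7 0.04, 0.57, 1.10; C7-C3 1.04, 0.78, 0.01; N8-C5 1.70, 1.46, 1.23; C3-C5 1.09, 1.70, 2.51; N4-C3 1.79, 1.23, 1.18.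

For the vinyl group that migrates from carbon to nitrogen, at the transition state N4-C7, which forms, has gone through 50% of its change in bond order, the most among the bonds that form or break, and C7-C3, which breaks, through 26%, the least. A synchronicity of 1 would mean that the bonds that form or break (N4-C7 and C7-C3) have all gone through the same share of their change in bond order at the transition state; it is 0.67, and the bonds that only change their order are not counted in it.

In e, and once more in the order reactant end of the path, transition state, product end, the labelled atoms bear these IAO charges, at B3LYP-D3(BJ)/def2-SVP: N8 -0.30, -0.36, -0.46; C5 -0.14, -0.06, -0.02; C3 0.14, 0.02, -0.07; C7 -0.15, -0.02, -0.03; N4 -0.45, -0.38, -0.26.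

C3 is the imine carbon of the reactant, joined to the vinyl group, to the imine nitrogen and to the carbanion carbon; in the product it is the alkyne carbon next to the vinylamino nitrogen. In the calculation, on the way to the transition state C3 has become more negative by 0.12 e: the largest such shift among the labelled atoms. C7 is the inner carbon of the vinyl group, the atom that leaves the imine carbon and binds to the imine nitrogen, and on the way to the transition state C7 has become more positive by 0.13 e: the largest such shift among the labelled atoms.

The Wiberg orders of an atom's own changing bonds, summed at the reactant end of the path, then at the transition state, then at the product end: C3 (C7-C3, C3-C5 and N4-C3): 3.92, 3.71, 3.70, with a value at the transition state that is neither its lowest nor its highest by as much as 0.10; C7 (N4-C7 and C7-C3): 1.08, 1.35, 1.11, with its highest value at the transition state.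

For this migration of the vinyl group through a ring of three atoms made up of the imine nitrogen, the imine carbon and the inner vinyl carbon, the calculation gives a barrier of 67.8 kcal/mol in electronic energy above the minimum at the reactant end of the path at ωB97M-V/def2-TZVP//B3LYP-D3(BJ)/def2-SVP in the gas phase.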